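Let us begin with what is on the board. One reactant, `CC(=O)[N-:9][N+:3](C)=[CH2:5]`, carries an acetyl group on N9, and N9 is bonded to N3. N3 bears a methyl group and is joined to the methylene end, C5. By the formal charges as drawn, N9 is negative and N3 positive. The other reactant, `C1CC1[C:7]#[CH:8]`, has a hydrogen on C8 and a cyclopropyl group on C7.

The step drawn here, read from left to right, is a 1,3-dipolar cycloaddition of an azomethine imine to an alkyne.

C5-C7 forms and N9-C8 forms. C5-N3 drops to a single bond, and C7-C8, a triple bond in the reactant, is drawn as a double bond in `CC(=O)N1C=C(C2CC2)CN1C`. The product has a five-membered ring.

So how high is the saddle point on the way there? And when we say "the barrier", which number do we mean? Let us fix our starting point and walk through the kinds of energy one at a time.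

Energies are given in electronic energy at ωB97M-V/def2-TZVP//B3LYP-D3(BJ)/def2-SVP in the gas phase, unless something else is named, and a barrier is counted from the separated molecules.

On that footing, the calculation gives a barrier of 14.1 kcal/mol in electronic energy above the separated molecules at ωB97M-V/def2-TZVP//B3LYP-D3(BJ)/def2-SVP in the gas phase.

Zero-point energy is the next kind on the board, and with it the step has a barrier of 15.0 kcal/mol in electronic energy with zero-point energy above the separated molecules at ωB97M-V/def2-TZVP//B3LYP-D3(BJ)/def2-SVP in the gas phase. In terms of the shift, going from electronic energy to electronic energy with zero-point energy at B3LYP-D3(BJ)/def2-SVP in the gas phase moves the barrier, counted from the separated molecules, by 1.0 kcal/mol, which counts as about the same.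

Enthalpy comes next, and here we write down a barrier of 14.7 kcal/mol in enthalpy above the separated molecules at ωB97M-V/def2-TZVP//B3LYP-D3(BJ)/def2-SVP in the gas phase. For this kind, going from electronic energy to enthalpy at B3LYP-D3(BJ)/def2-SVP in the gas phase moves the barrier, counted from the separated molecules, by 0.6 kcal/mol, which counts as about the same.

Now the free energy. The free energy of activation is the free energy of the saddle point minus the free energy of the separated molecules, each taken at the same temperature and in the same standard state.

With every mode treated as harmonic, the calculation arrives at a barrier of 27.4 kcal/mol in free energy (harmonic, 1 atm) above the separated molecules at ωB97M-V/def2-TZVP//B3LYP-D3(BJ)/def2-SVP in the gas phase. On the board, going from electronic energy to free energy (harmonic, 1 atm) at B3LYP-D3(BJ)/def2-SVP in the gas phase raises the barrier, counted from the separated molecules, by 13.3 kcal/mol.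

The low modes can be treated another way, and that entry is a barrier of 28.1 kcal/mol in free energy (low modes after Grimme, 1 atm) above the separated molecules at ωB97M-V/def2-TZVP//B3LYP-D3(BJ)/def2-SVP in the gas phase.

Last comes the standard state. Keeping the low modes after Grimme, we note a barrier of 26.2 kcal/mol in free energy (low modes after Grimme, 1 M) above the separated molecules at ωB97M-V/def2-TZVP//B3LYP-D3(BJ)/def2-SVP in the gas phase.

Going back to harmonic modes in that same standard state, the step carries a barrier of 25.5 kcal/mol in free energy (harmonic, 1 M) above the separated molecules at ωB97M-V/def2-TZVP//B3LYP-D3(BJ)/def2-SVP in the gas phase.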